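`C[S@+:9]([CH2:4][C:5](Oc1ccccc1)=[CH2:1])[CH2-:3]`

Three carbon groups sit on the positively charged sulfur S9 in the reaction `C[S@+:9]([CH2:4][C:5](Oc1ccccc1)=[CH2:1])[CH2-:3]>>C[S:9][CH2:3][CH2:1][C:5](Oc1ccccc1)=[CH2:4]`: a methyl group, the methylene C3, which carries the formal negative charge, and the methylene C4. C4 is joined to C5, and C5 bears a phenoxy group through its oxygen and a double bond to the terminal methylene C1. The step drawn here, read from left to right, is a [2,3]-sigmatropic rearrangement of an allylic sulfonium or ammonium ylide. Between the drawn structures, C1-C3 forms as a new bond and C4-S9 breaks. C5-C4 rises to a double bond, and C1-C5 drops to a single bond. At the saddle point, the reacting atoms C1, C3, S9, C4 and C5 form a ring of five atoms. The product carries neither formal charge: S9 is now a neutral sulfide sulfur bearing the methyl group and C3, C3 is a methylene bonded to the methylene C1, and C4 is the terminal methylene of the new double bond at the phenoxy-bearing C5. One level throughout, B3LYP-D3(BJ)/def2-SVP, gas phase, geometries and harmonic frequencies included; in this class one molecule passes through the saddle point; each barrier is taken from the reactant at its lowest located minimum. Vibrations keep half a quantum each even at absolute zero: the zero-point energy; its change on the way to the saddle point goes into the barrier. For this step the calculation gives 4.2 kcal/mol in electronic energy and 3.4 kcal/mol with zero-point energy: its correction is -0.8 kcal/mol. Among 67 steps of this class the correction runs from -1.5 kcal/mol to -0.6 kcal/mol in four cases of five, with -0.9 kcal/mol as its median; the step told here lies inside that range. To estimate a further step of this class, take 0.9 kcal/mol off its electronic barrier and expect to be within 0.6 kcal/mol, as for at least four in five counted steps. The rule's answer for this step is 3.3 kcal/mol, the calculated barrier 3.4 kcal/mol; they part by 0.1 kcal/mol: inside the margin.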